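`CC(=O)[CH:7]=[N+:9]=[N-:6].CC(C)(C)OC[C:4]#[CH:5]`

Two bonds have to be made, C7-C4 and N6-C5, and I write them into the reaction: `CC(=O)[CH:7]=[N+:9]=[N-:6].CC(C)(C)OC[C:4]#[CH:5]>>CC(=O)[C@H:7]1[N:9]=[N:6][CH:5]=[C:4]1COC(C)(C)C`. As drawn, no bond breaks. C7-N9 drops to a single bond. C4-C5 is triple in the alkyne and double in the product. As drawn, from left to right, this step is a 1,3-dipolar cycloaddition of a diazo compound to an alkyne. The reacting atoms at the transition state form a ring of five atoms. The carbonyl group on C7 is s-trans there.

Now to the real question. How high is the barrier? And which barrier do I mean, when one saddle point carries several numbers? What kind of energy do I quote, and from which zero? I fix my convention now: the level is ωB97M-V/def2-TZVP//B3LYP-D3(BJ)/def2-SVP in the gas phase, the energies are given in electronic energy and a barrier is counted from the separated molecules, unless something else is named. I start there, and the calculation gives a 16.4 kcal/mol barrier at ωB97M-V/def2-TZVP//B3LYP-D3(BJ)/def2-SVP in the gas phase, in electronic energy, above the separated molecules.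

I walk through the kinds of energy one at a time. With zero-point energy I have a 17.6 kcal/mol barrier at ωB97M-V/def2-TZVP//B3LYP-D3(BJ)/def2-SVP in the gas phase, in electronic energy with zero-point energy, above the separated molecules. Enthalpy is my next stop, and it comes to a 17.1 kcal/mol barrier at ωB97M-V/def2-TZVP//B3LYP-D3(BJ)/def2-SVP in the gas phase, in enthalpy, above the separated molecules. The free energy of activation is the difference in free energy between the transition state and the starting point of the count, the quantity that enters the rate constant. The harmonic treatment gives me a 30.6 kcal/mol barrier at ωB97M-V/def2-TZVP//B3LYP-D3(BJ)/def2-SVP in the gas phase, in free energy (harmonic, 1 atm), above the separated molecules. I swap the treatment of the low modes and write down a 31.5 kcal/mol barrier at ωB97M-V/def2-TZVP//B3LYP-D3(BJ)/def2-SVP in the gas phase, in free energy (low modes after Grimme, 1 atm), above the separated molecules. I change the standard state next, and that value becomes a 29.6 kcal/mol barrier at ωB97M-V/def2-TZVP//B3LYP-D3(BJ)/def2-SVP in the gas phase, in free energy (low modes after Grimme, 1 M), above the separated molecules. Its harmonic counterpart is a 28.7 kcal/mol barrier at ωB97M-V/def2-TZVP//B3LYP-D3(BJ)/def2-SVP in the gas phase, in free energy (harmonic, 1 M), above the separated molecules.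

Everything so far starts from the separated molecules. The two partners also form a complex, and that minimum is a zero of its own. Counted from the complex, the saddle point stands at a 23.3 kcal/mol barrier at ωB97M-V/def2-TZVP//B3LYP-D3(BJ)/def2-SVP in the gas phase, in electronic energy, above the complex of the two partners. The same zero in free energy gives me a 24.9 kcal/mol barrier at ωB97M-V/def2-TZVP//B3LYP-D3(BJ)/def2-SVP in the gas phase, in free energy (low modes after Grimme, 1 atm), above the complex of the two partners. How far apart do the two zeros lie? Counted from the complex of the two partners the barrier in electronic energy at B3LYP-D3(BJ)/def2-SVP in the gas phase is 8.8 kcal/mol higher than counted from the separated molecules. Keep basis-set superposition in mind: with a double-zeta basis, partners that sit close use each other's basis functions, so the complex and the saddle point both come out a few kcal/mol too low relative to the separated molecules.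

Where does the step lead? I note a reaction energy of -41.9 kcal/mol at B3LYP-D3(BJ)/def2-SVP in the gas phase, in electronic energy, between the minima at the two ends of the path. The path ends with a reaction energy of -45.0 kcal/mol at ωB97M-V/def2-TZVP//B3LYP-D3(BJ)/def2-SVP in the gas phase, in electronic energy, between the minima at the two ends of the path.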